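How far does the barrier of this step depend on the kind of calculation, and what should I allow for on a next step like it?

Start with the groups on the reacting atoms, as drawn in `C[C@@:6]12[N:4]=[N:3][C@@H:10](C(C3CC3)=[CH:8]1)[N:2]=[N:7]2>>C[c:6]1[n:4][n:3][cH:10]c(C2CC2)[cH:8]1.[N:2]#[N:7]`. C6 carries a methyl group and C10 a hydrogen. The carbon next to C10 carries a cyclopropyl group and is double-bonded to C8, which carries a hydrogen and is bonded to C6. As drawn, from left to right, this step is a retro-Diels-Alder loss of dinitrogen from the bicyclic adduct of an azine and an alkyne.

C6 and C10 are the two bridgeheads of the reactant, joined by three bridges of two atoms each: N4 and N3, N7 and N2, and C8 with its cyclopropyl-bearing neighbour. Each bridge is drawn with a double bond. Breaking C6-N7 and N2-C10 frees the N7-N2 bridge, and N7-N2 rises to a triple bond in `N#N`. The other two bridges remain linked through C6 and C10 as a new six-membered ring, `C[c:6]1[cH:8]c(C2CC2)[cH:10][n:3][n:4]1`, which holds N3 and N4 as neighbours. C6-N4, C6-C8 and C10-N3, drawn single in the reactant, gain double-bond character there. C6, with its methyl group, and C10, with its hydrogen, each now bear one ring nitrogen and one ring carbon.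

The geometries come from B3LYP-D3(BJ)/def2-SVP; the barriers, electronic energies in the gas phase, count from the reactant at its lowest located minimum. From B3LYP/def2-SVP to B3LYP-D3(BJ)/def2-SVP this step's barrier goes from 1.1 kcal/mol to 1.2 kcal/mol: by +0.1 kcal/mol. The median move among 54 steps of its class computed alike is +0.1 kcal/mol; between -0.1 kcal/mol and +0.1 kcal/mol fall eight of ten moves: this step lies at the upper edge of that span. The class's median move, +0.1 kcal/mol, is slight, and the allowance is what counts; the class's median added to the barrier at B3LYP/def2-SVP estimates the barrier at B3LYP-D3(BJ)/def2-SVP for a next step computed alike, 0.2 kcal/mol being the allowance: among the steps counted the allowance covered eight of ten or more. The bare distance between this step's two barriers is 0.1 kcal/mol; counting the median in, the sum is 1.2 kcal/mol, the distance 0.0 kcal/mol: within the allowance. This step is one of the 54 steps counted.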